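Two molecules, and one group that differs: `O=[c:9]1[o:5][c:4](-c2ccc(Cl)cc2)[n:3][s:8]1` carries a 4-chlorophenyl ring on C4, and `O=[c:9]1[o:5][c:4](C2CCCC2)[n:3][s:8]1` carries a cyclopentyl ring on the same atom. Each heterocycle is drawn as a ring of five atoms. Beside the varied group stand N3 and O5, both bonded to C4. S8 and C9 complete the ring on its other side, and C9 also bears a doubly bonded oxygen.

What must change? For the aryl member the reaction is drawn as `O=[c:9]1[o:5][c:4](-c2ccc(Cl)cc2)[n:3][s:8]1>>O=[C:9]=[O:5].Clc1ccc([C:4]#[N+:3][S-:8])cc1`. The cyclopentyl member is drawn in the same way. C4-O5 breaks and S8-C9 breaks. Carbon dioxide leaves, built from C9 and O5, and a chain of C4, N3 and S8 stays behind. The varied group sits directly on C4, a reacting atom whose bond to O5 breaks.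

What may be expected from the drawings alone, and what would have to be known to test it? The forecaster reasoned that the aryl ring could conjugate with the carbon-nitrogen-sulfur unit as the ring opens. The forecaster thought this would stabilise the transition state more than the reactant. It reasoned that a saturated group could not conjugate with the forming unit, and it concluded that the 4-chlorophenyl member would have the lower barrier. The forecaster also expected the gap to be of the size that such conjugation would bring.

What follows is electronic energy at ωB97M-V/def2-TZVP on geometries from B3LYP-D3(BJ)/def2-SVP in the gas phase wherever nothing else is named, with each barrier counted from the reactant at its lowest located minimum. The blind forecast that the 4-chlorophenyl member would have the lower barrier does not hold: the barrier in electronic energy above the reactant at its lowest located minimum at ωB97M-V/def2-TZVP//B3LYP-D3(BJ)/def2-SVP in the gas phase for the 4-chlorophenyl member, 42.0 kcal/mol, is higher than that for the cyclopentyl member, 38.7 kcal/mol. On the size of the gap, the blind forecast of 2.5 kcal/mol for the gap by which the 4-chlorophenyl member would lie below the other, both barriers taken in electronic energy above the reactant at its lowest located minimum at ωB97M-V/def2-TZVP//B3LYP-D3(BJ)/def2-SVP in the gas phase, came out 5.8 kcal/mol too large. For the barrier itself, the barrier in electronic energy above the reactant at its lowest located minimum at ωB97M-V/def2-TZVP//B3LYP-D3(BJ)/def2-SVP in the gas phase of the cyclopentyl member lies 3.3 kcal/mol below that of the 4-chlorophenyl member.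

A sceptic then wants to see each transition state, bond by bond. One definition comes beforehand: by bond order is meant the Wiberg bond order in the IAO basis, at B3LYP-D3(BJ)/def2-SVP. The group stands on C4. The bond to ask about next is C4-O5, and then S8-C9, which does not touch C4. Where do these two bonds stand in the aryl member? At the transition state of the 4-chlorophenyl member, S8-C9 is less advanced than C4-O5. And with the cyclopentyl ring on C4? At the transition state of the cyclopentyl member, S8-C9 is less advanced than C4-O5.

That gives the sequence of the two bonds in each member, but what about the extent of their change and its evenness? The two members are about the same in the mean share of their change in bond order that the two breaking bonds have made, the share of its change in bond order that C4-O5 has made, the share of its change in bond order that S8-C9 has made and the synchronicity, all at the transition state. Where on the path does the saddle point stand? The transition state is late in both members.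

Where does the step end? Each reaction finishes as carbon dioxide and a separate chain of C4, N3 and S8, and the energy of that end point still has to be looked up. The reaction energy in electronic energy between the separate, relaxed molecules of the two sides at ωB97M-V/def2-TZVP//B3LYP-D3(BJ)/def2-SVP in the gas phase for the 4-chlorophenyl member, 22.3 kcal/mol, and that for the cyclopentyl member, 21.7 kcal/mol, are about the same.

One question remains for a sceptic: what do the barriers look like with the energies taken from the geometry's own method? The barrier in electronic energy above the reactant at its lowest located minimum at B3LYP-D3(BJ)/def2-SVP in the gas phase for the 4-chlorophenyl member, 34.2 kcal/mol, is higher than that for the cyclopentyl member, 32.6 kcal/mol.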